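Which bonds change in the step `C[C:2](=[O:5])[N:4](C)[Si:1](C)(C)c1ccco1>>C/[C:2]([O:5][Si:1](C)(C)c1ccco1)=[N:4]\C`, what does each side look like, and what margin belongs on a further step of its class? Si1-O5 has to be made and Si1-N4 has to be broken. As drawn, from left to right, this step is a 1,3-shift of a silyl group from nitrogen to oxygen. The reactant is an amide whose nitrogen carries a silyl group. C2 holds a methyl group, a double bond to O5 and a single bond to N4. N4 has three partners: C2, a methyl group and Si1. Si1 has four partners: N4, two methyl groups and a furan ring, a five-membered ring with one oxygen, which it holds through the ring carbon next to that oxygen. The product is a silyl imidate, an isomer of the reactant. Its Si1 has O5 in the place of N4 among four partners. In the product N4-C2 rises to a double bond, and C2-O5 drops to a single bond. O5 is now a bridge between C2 and Si1, and N4 has two partners, C2 and its methyl group. The geometries come from B3LYP-D3(BJ)/def2-SVP and stay the same at both levels; by reaction energy is meant the difference between the reactant and the product, each at its lowest located minimum; the energies are electronic, in the gas phase. From B3LYP/def2-SVP to B3LYP-D3(BJ)/def2-SVP this step's reaction energy goes from 4.0 kcal/mol to 5.8 kcal/mol: the reaction energy shifts by +1.8 kcal/mol. For this class (198 counted steps), the shift has its median at +1.9 kcal/mol; +1.0 kcal/mol to +3.6 kcal/mol holds eight of ten; among those counted, this step lies inside that span. Given a further step of the class, the estimate of the reaction energy at B3LYP-D3(BJ)/def2-SVP is the value at B3LYP/def2-SVP plus 1.9 kcal/mol, with a margin of 1.7 kcal/mol (how far that span reaches from its median); such a margin covers the move from one level to the other and says nothing of the error left at the second. For this step the rule yields 4.0 kcal/mol plus 1.9 kcal/mol, that is 5.9 kcal/mol, against 5.8 kcal/mol at B3LYP-D3(BJ)/def2-SVP, a gap of 0.1 kcal/mol, inside the margin.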